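Bonds to be made and broken, that is where we start, and here is the step on the board: `C1[C@H:2]([CH3:3])[C@@H:5]1[CH:1]=[O:8]>>C([CH:2]=[CH2:3])/[CH:5]=[CH:1]/[OH:8]`. O8-H3 forms, C3-H3 breaks and C2-C5 breaks. C3-C2 rises to a double bond, C5-C1 rises to a double bond, and C1-O8 drops to a single bond. In the reactant, C2 and C5 belong to a three-membered ring, C2 carries the methyl carbon C3, and C5 carries the carbonyl carbon C1 with its oxygen O8. Losing C2-C5 opens that ring. H3 starts on C3 and ends on O8, and the product is an enol with a terminal double bond between C2 and C3. At the saddle point the reacting atoms form a ring of six atoms: C3, H3, O8, C1, C5 and C2.

The saddle point and the minima on both sides are optimised at B3LYP-D3(BJ)/def2-SVP, and every other level we use is a single point on those geometries. We take B3LYP/def2-SVP as the next level, with the same basis set, and then ωB97M-V/def2-TZVP, where functional and basis set both differ from the geometry's own. How high is this step, and how far does the number differ from level to level? We fix the convention on the board: the level is B3LYP-D3(BJ)/def2-SVP in the gas phase and the energies are given in electronic energy, unless something else is named; a barrier is counted from the minimum at the reactant end of the path.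

What does the next level do to the barrier? Going from B3LYP-D3(BJ)/def2-SVP to B3LYP/def2-SVP//B3LYP-D3(BJ)/def2-SVP, in electronic energy in the gas phase, raises the barrier, counted from the minimum at the reactant end of the path, by 1.4 kcal/mol. And the other change on our list? Going from B3LYP-D3(BJ)/def2-SVP to ωB97M-V/def2-TZVP//B3LYP-D3(BJ)/def2-SVP, in electronic energy in the gas phase, raises the barrier, counted from the minimum at the reactant end of the path, by 4.3 kcal/mol.

With both shifts on the board, we write down the barriers themselves, in the same order of levels. In the calculation the step needs a 58.5 kcal/mol barrier in electronic energy above the minimum at the reactant end of the path at B3LYP-D3(BJ)/def2-SVP in the gas phase. Beside it stands a 59.9 kcal/mol barrier in electronic energy above the minimum at the reactant end of the path at B3LYP/def2-SVP//B3LYP-D3(BJ)/def2-SVP in the gas phase. The third computed value is a 62.8 kcal/mol barrier in electronic energy above the minimum at the reactant end of the path at ωB97M-V/def2-TZVP//B3LYP-D3(BJ)/def2-SVP in the gas phase.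

Now the two ends of the path: how far apart do the reactant and the enol lie? The calculation gives a reaction energy in electronic energy between the minima at the two ends of the path at B3LYP-D3(BJ)/def2-SVP in the gas phase that comes to 8.1 kcal/mol. Beside that we note a reaction energy in electronic energy between the minima at the two ends of the path at B3LYP/def2-SVP//B3LYP-D3(BJ)/def2-SVP in the gas phase that comes to 7.9 kcal/mol. The final line on the board is a reaction energy in electronic energy between the minima at the two ends of the path at ωB97M-V/def2-TZVP//B3LYP-D3(BJ)/def2-SVP in the gas phase that comes to 8.1 kcal/mol.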